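`C/[N+:5]([CH2-:2])=[CH:1]\C.CC(C)[C:7]#[C:4]C`

Five atoms form the ring in which the bonds change: C1, N5, C2, C4 and C7. Take nothing about them on trust; read them off the drawing. The step as drawn is `C/[N+:5]([CH2-:2])=[CH:1]\C.CC(C)[C:7]#[C:4]C>>CC(C)[C:7]1=[C:4](C)[CH2:2][N:5](C)[C@H:1]1C`.

The step drawn here, read from left to right, is a 1,3-dipolar cycloaddition of an azomethine ylide to an alkyne.

On the left stand two molecules. In the ylide, N5 bears a formal positive charge and a methyl group, and it is joined to C1 by a double bond and to C2 by a single bond. C2 is a methylene end with a formal negative charge. C1 bears a methyl group and one hydrogen. In the alkyne, C7 and C4 are the two carbons of the triple bond; C4 bears a methyl group and C7 an isopropyl group. On the right these atoms are closed into one ring, and N5 keeps its methyl group. Two bonds form: C1-C7 and C2-C4. Check the remaining ring bonds in the drawing too. C1-N5 is drawn double on the left and single on the right. C7-C4 is drawn triple on the left and double on the right. C2-N5 is drawn single on both sides.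

Energies lie beyond what a drawing shows, and those have to come from the calculation. Unless something else is named, an energy here is an electronic energy at B3LYP-D3(BJ)/def2-SVP in the gas phase and a barrier is counted from the complex of the two partners. Likewise, bond orders are Wiberg bond orders in the IAO basis.

How far apart are C1 and C7, and C2 and C4, at a point on the climb? 25% into the stretch of the path in which the bonds change, the electronic energy at B3LYP-D3(BJ)/def2-SVP in the gas phase stands at 4.9 kcal/mol above the complex of the two partners; C1-C7 is 2.64 Å long (bond order 0.14), C2-C4 is 2.58 Å long (0.15).

Where does the transition state that forms C1-C7 and C2-C4 lie? 30% of the stretch of the path in which the bonds change lies before the transition state. And how much of the bond change in this ring has happened at that transition state? Judged by how far the bond changes have come at the transition state, 18% on average (under 40% early, over 60% late), the transition state is early; the per cent of the stretch says where it lies on the way, which is another measure.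

How high does the transition state on the way to C1-C7 and C2-C4 stand? The calculation finds a barrier of 5.0 kcal/mol in electronic energy above the complex of the two partners at B3LYP-D3(BJ)/def2-SVP in the gas phase. Beside it stands a barrier of 5.6 kcal/mol in electronic energy above the complex of the two partners at ωB97M-V/def2-TZVP//B3LYP-D3(BJ)/def2-SVP in the gas phase.

Along the path the bonds change in one stage.

And what do C1-C7 and C2-C4 measure at a point beyond the transition state? 97% into the stretch of the path in which the bonds change, the electronic energy at B3LYP-D3(BJ)/def2-SVP in the gas phase stands at 52.2 kcal/mol below the complex of the two partners; C1-C7 is 1.75 Å long (bond order 0.89), C2-C4 is 1.59 Å long (0.95).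

The path goes on beyond the point at 97% of that stretch: the energy there is still 19.8 kcal/mol above the minimum at the product end of the path. The step comes out with a reaction energy that comes to -72.0 kcal/mol in electronic energy between the minima at the two ends of the path at B3LYP-D3(BJ)/def2-SVP in the gas phase.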